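Bonds to make and break in `C=[C:2]1[O:4][C:7](=O)[C@@:8]1(C)c1ccncc1>>C=[C:2]=[C:8](C)c1ccncc1.O=[C:7]=[O:4]`: C8-C7 and O4-C2 break, and C8-C2 and C7-O4 each rise to a double bond. The step drawn here, read from left to right, is a loss of carbon dioxide from a 4-alkylidene beta-lactone to an allene.

The reactant is a four-membered lactone with a pyridine ring as a substituent. Going round the lactone ring, C2 is bonded to O4, O4 to C7, C7 to C8, and C8 back to C2. C2 carries the methylene group, joined to it by a double bond outside the ring. C7 is the lactone's carbonyl carbon, with its oxygen doubly bonded. C8 carries a methyl group and the pyridine ring, attached at the position opposite the pyridine nitrogen, and it is the stereocentre drawn in the reactant.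

The product side has two separate molecules. One is the allene `C=[C:2]=[C:8](C)c1ccncc1`, with C2 in the middle of its three-carbon chain, double-bonded to the methylene carbon on one side and to C8 on the other. C8 has no stereo mark in this molecule. The other is carbon dioxide, `O=[C:7]=[O:4]`, with C7 at its centre and O4 as one of its two oxygens. No bond joins two atoms that were unbonded in the reactant. Breaking C8-C7 and O4-C2 cuts the ring across, with C8 and C2 ending up in the allene, and C7 and O4 in carbon dioxide.

The two reaction energies told here are taken between the separate, relaxed molecules of the two sides, as the product side's energy less the reactant side's; the level is B3LYP-D3(BJ)/def2-SVP in the gas phase, for geometries and harmonic frequencies too; throughout this class one molecule becomes two. This step's reaction energy is -3.1 kcal/mol in electronic energy and -5.8 kcal/mol with zero-point energy: a correction of -2.7 kcal/mol. Zero-point energy is what vibrations hold even at absolute zero; one molecule ends as two, so some vibrations have turned into free motion, and the product side holds less zero-point energy. Over all 8,144 computed steps in which one molecule becomes two, whatever their class, none larger than 24 non-hydrogen atoms, around a median of -3.8 kcal/mol, four in five of the corrections lie from -5.0 kcal/mol to -2.4 kcal/mol; for any such step of a class not counted here: take 3.8 kcal/mol off its electronic reaction energy; margin 1.4 kcal/mol. Counting this class alone, 60 steps give a median correction of -3.1 kcal/mol, four in five between -3.3 kcal/mol and -2.9 kcal/mol; this step's own correction lies over that range. For a further step of the class: take 3.1 kcal/mol off its electronic reaction energy to obtain the one with zero-point energy; margin 0.2 kcal/mol (how far that range reaches from its median); the two margins come from how far the corrections scatter; the error of the level itself is in neither. This step by the coarser rule: -6.9 kcal/mol, against -5.8 kcal/mol from the calculation, a gap of 1.1 kcal/mol, inside that rule's margin of 1.4 kcal/mol. Worked with the class's median, -3.1 kcal/mol less 3.1 kcal/mol comes to -6.2 kcal/mol, 0.4 kcal/mol from the computed -5.8 kcal/mol, outside the class's margin of 0.2 kcal/mol; on this step the class's rule is the closer of the two.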